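`O=[C:7]1[CH2:9]/[C:1](=C\c2ccccn2)[O:2]1>>O=[C:7]=[O:2].C(c1ccccn1)=[C:1]=[CH2:9]`

`O=[C:7]1[CH2:9]/[C:1](=C\OC(F)(F)F)[O:2]1>>O=[C:7]=[O:2].FC(F)(F)OC=[C:1]=[CH2:9]`

Read from left to right, both reactions drawn here are of one class: each is a loss of carbon dioxide from a 4-alkylidene beta-lactone to an allene.

One group separates the two structures: on the exocyclic alkene carbon, the 2-pyridyl member carries a pyridine ring, attached through the ring carbon next to nitrogen, and the trifluoromethoxy member carries a trifluoromethoxy group, attached through its oxygen. That alkene carbon also bears a hydrogen, and the rest of the drawing is common to both. Each reactant contains a four-membered lactone ring. In that ring, C7 is the carbonyl carbon, bonded to the ring oxygen O2 and to the methylene carbon C9; C9 is bonded to C1; and C1 is bonded to O2 and joined by a double bond to the carbon that bears the group. In both reactions two ring bonds break, C9-C7 and O2-C1, and none forms. C9-C1 rises to a double bond, and C7-O2 rises to a double bond. The group stands on a carbon that neither gains nor loses a bond as drawn, next to C1. The products are carbon dioxide, containing C7, O2 and the carbonyl oxygen, and an allene in which C1 is the central carbon, C9 the methylene end, and the carbon bearing the 2-pyridyl or trifluoromethoxy group the other end.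

The barriers are told in electronic energy, in the gas phase; each structure is the one optimised at B3LYP-D3(BJ)/def2-SVP, whatever the level of its energy; for either member a barrier is the height above the reactant at its lowest located minimum; at 1.0 kcal/mol or less a gap counts as too close to call. At B3LYP/def2-SVP one finds a barrier of 52.0 kcal/mol for the 2-pyridyl member and of 53.6 kcal/mol for the trifluoromethoxy member; the 2-pyridyl member's is the lower by 1.6 kcal/mol. For the 2-pyridyl member the barrier at B3LYP-D3(BJ)/def2-SVP is 51.8 kcal/mol, for the trifluoromethoxy member it is 52.3 kcal/mol, a gap of 0.5 kcal/mol: too close to call. The 2-pyridyl member's barrier moves by -0.2 kcal/mol from B3LYP/def2-SVP to B3LYP-D3(BJ)/def2-SVP, the trifluoromethoxy member's by -1.3 kcal/mol; the gap between the two, counted as the trifluoromethoxy member's barrier less the 2-pyridyl member's, changes from +1.6 kcal/mol to +0.5 kcal/mol, by 1.1 kcal/mol. With 48 pairs of 48 reactions of this class counted, by size, the median move is 0.8 kcal/mol for a barrier and 0.2 kcal/mol for a gap, and eight gaps of ten move by 0.7 kcal/mol or less; among the 35 pairs with a called gap at B3LYP/def2-SVP the order is the same at B3LYP-D3(BJ)/def2-SVP for 33, the other way round for none and too close to call for 2; the count holds this pair too. If a further pair of this class is in question, carry the gap over from B3LYP/def2-SVP to B3LYP-D3(BJ)/def2-SVP unchanged and allow 0.7 kcal/mol, which covers eight cases of ten; a single barrier is another matter: its median move, 0.8 kcal/mol, is at least twice the gap's, 0.2 kcal/mol; what is counted is how the change of level carries through a pair, not the error of either level. For this pair the gap's move is 1.1 kcal/mol: beyond the 0.7 kcal/mol of eight in ten; the order of the two is called at B3LYP/def2-SVP and too close to call at B3LYP-D3(BJ)/def2-SVP.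

How often such an estimate holds was counted on some computed cases of the class; for further cases it may hold less often.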